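Two drawings come before any number: `C[C@@H]1[C@H:5]([C:3]#[CH:7])[C@@H:13]1C>>C[C@H]([C-:5]=[C:3]=[CH+:7])[CH2:13]C` and `C[C:10](C)=[CH:8][N:1]=[C:11]=O>>C[C:10]1(C)[N:1]2[C:11](=O)[CH:8]21`, the first reaction and the second reaction in that order. What has to be known before a barrier can mean anything? What goes in, what comes out, and which bonds change between the two.

Take the first reaction. What goes in is `C[C@@H]1[C@H:5]([C:3]#[CH:7])[C@@H:13]1C`. It is a hydrocarbon built on a three-membered carbon ring. One ring carbon, C5, bears the hydrogen H5 and an ethynyl group, in which C3 is joined to C5 and is triply bonded to the terminal C7. Each of the other two ring carbons bears a methyl group, and C13 is one of them. Which bonds have to go? The ring bond C13-C5 breaks. C5-H5 breaks too, and the hydrogen is taken up by the neighbouring carbon: C13-H5 forms. What does that leave? In `C[C@H]([C-:5]=[C:3]=[CH+:7])[CH2:13]C` C13 has become the methylene carbon of an ethyl group, and C5 keeps its bond to the remaining former ring carbon, which still bears its methyl group. C5-C3 rises to a double bond. C3-C7, triple in the reactant, is drawn double in the product. The three carbons stand in a cumulated row, drawn with a negative formal charge on C5 and a positive one on C7. At the saddle point three of the five named atoms form a ring, and a bond that changes lies outside it. How high is the climb, and by what measure? The measure has to be fixed ahead of the number.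

The level is ωB97M-V/def2-TZVP on geometries from B3LYP-D3(BJ)/def2-SVP in the gas phase throughout; each barrier is counted from the minimum at the reactant end of the path. Temperature 298.15 K; zero-point and thermal terms from the frequencies at B3LYP-D3(BJ)/def2-SVP. For the first reaction, in kcal/mol: 66.4 in electronic energy, 63.2 with zero-point energy, 63.2 as an enthalpy, 63.4 as a free energy (harmonic, 1 atm), 63.4 as a free energy (low modes after Grimme, 1 M).

Now the second reaction. What goes in is `C[C:10](C)=[CH:8][N:1]=[C:11]=O`, an open chain with nitrogen and oxygen in it. C8 is an alkene carbon with one hydrogen; it is doubly bonded to C10, which bears two methyl groups, and singly bonded to N1. N1 belongs to an isocyanate group: it is doubly bonded to C11, and C11 is doubly bonded to oxygen. Which bonds are new? C8-C11 forms and C10-N1 forms. What has to give way for them? C10-C8 drops to a single bond, and N1-C11 drops to a single bond. The carbonyl group on C11 is drawn double on both sides of the arrow. What is there at the end that was absent at the start? The product `C[C:10]1(C)[N:1]2[C:11](=O)[CH:8]21` is bicyclic. It holds two three-membered rings that share one edge. That shared edge is C8-N1, drawn single in the reactant and in the product. The same five kinds of energy are asked of this molecule.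

The second reaction's barrier in kcal/mol: electronic energy 65.7; with zero-point energy 64.1; enthalpy 63.4; free energy (harmonic, 1 atm) 65.3; free energy (low modes after Grimme, 1 M) 64.9.

What do the drawings alone say of the pair? The first reaction opens a three-membered ring and ends in an open chain; the second reaction starts from an open chain and ends with two three-membered rings. The first reaction involves carbon and hydrogen alone; the second reaction has nitrogen and oxygen too. The product of the first reaction is drawn with two formal charges, that of the second reaction with none. Each has a run of cumulated double bonds on one side of its arrow: the first reaction in its product, the second reaction in its reactant. On which count can the two be sorted? Sorted by the atoms involved, in the first reaction a hydrogen is among the atoms whose bonds form or break, in the second reaction none is; both start from one molecule and end as one.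

What does the zero-point energy do to each barrier? In the calculation, adding zero-point energy moves the first reaction's barrier by -3.2 kcal/mol and the second reaction's by -1.6 kcal/mol: the first reaction's step is the lower by 1.6 kcal/mol. And the step from enthalpy to free energy? From enthalpy to free energy (harmonic, 1 atm) the second reaction's barrier shifts by +1.9 kcal/mol and the first reaction's by +0.2 kcal/mol; 1.7 kcal/mol lies between the two steps, and the higher one is the second reaction's. Is either zero-point step out of the ordinary for its kind of reaction? Set against many other computed reactions, -3.2 kcal/mol is the first reaction's zero-point step; the 2,900 computed reactions from one molecule with a hydrogen among the atoms whose bonds form or break have a median of -3.7 kcal/mol, with the first tenth at -5.5 kcal/mol and the last at -2.6 kcal/mol: it lies between the two tenths. Among the 4,051 computed reactions from one molecule with no hydrogen among the atoms whose bonds form or break the zero-point step has a median of -1.8 kcal/mol and its first and last tenth at -3.3 kcal/mol and -0.8 kcal/mol: the second reaction's, -1.6 kcal/mol, lies between these two tenths. One change of convention is still open, the standard state. From 1 atm to 1 M neither free-energy barrier moves: in each reaction one species becomes one saddle point. Where does that leave the two barriers relative to each other? By the computed values, in electronic energy the two barriers lie within 1.0 kcal/mol of each other; in free energy (low modes after Grimme, 1 M) the second reaction's is the higher by 1.5 kcal/mol. And how often does the zero-point step fall this way in such pairs? Here the zero-point step is the lower where a hydrogen is among the atoms whose bonds form or break, as in 81 of 100 pairs of this kind.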